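Take `COC(=O)[C:3]#[N+:8][N-:5]C.c1ccc([N:6]=[C:9]=[S:7])cc1>>COC(=O)[c:3]1[n:8][n:5](C)/[c:9](=[N:6]\c2ccccc2)[s:7]1`: to get from the left side to the right, two bonds have to be made, C3-S7 and N5-C9. Nothing in the drawing has to be cut outright, yet S7-C9 drops to a single bond and C3-N8 to a double bond. On the left, C3 carries the ester group and is triply bonded to N8. N8 bears the plus charge, and N5 bears the minus charge and a methyl group. In the second molecule, `[S:7]=[C:9]=[N:6]c1ccccc1`, C9 stands between S7 and N6, and N6 carries the phenyl group. The atoms that must meet are the two ends of the chain C3, N8, N5 and the neighbours S7 and C9. In the product, C3, N8, N5, C9 and S7 make a five-membered ring, and N6 stands outside it, bonded to C9. As drawn, from left to right, this step is a 1,3-dipolar cycloaddition of a nitrile imine to an isothiocyanate.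

As someone who makes rings like this, I have plain questions for the calculation. How high is the barrier? How far does that number differ from one level to the next, and what happens to the reaction energy? The saddle point and the minima on both sides were optimised at B3LYP-D3(BJ)/def2-SVP, and every other level here is a single point on those geometries. Before any energy, note the setting, unless another is named: electronic energy, B3LYP-D3(BJ)/def2-SVP, the gas phase; a barrier is measured from the separated molecules.

The starting point is a barrier of 3.3 kcal/mol at B3LYP-D3(BJ)/def2-SVP in the gas phase, in electronic energy, above the separated molecules. For the whole step, the calculation has a -54.0 kcal/mol reaction energy at B3LYP-D3(BJ)/def2-SVP in the gas phase, in electronic energy, between the separate, relaxed molecules of the two sides.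

Next, on the same geometries, comes a barrier of 11.4 kcal/mol at B3LYP/def2-SVP//B3LYP-D3(BJ)/def2-SVP in the gas phase, in electronic energy, above the separated molecules. Beside it stands a -43.9 kcal/mol reaction energy at B3LYP/def2-SVP//B3LYP-D3(BJ)/def2-SVP in the gas phase, in electronic energy, between the separate, relaxed molecules of the two sides. At B3LYP-D3(BJ)/def2-SVP, in electronic energy, the D3(BJ) dispersion term lowers the barrier, counted from the separated molecules, by 8.1 kcal/mol.

Two levels remain, and each changes the method and the basis set at once. What does each do to the barrier, and by how much?

The first of them brings a barrier of 8.1 kcal/mol at M06-2X/6-311+G(d,p)//B3LYP-D3(BJ)/def2-SVP in the gas phase, in electronic energy, above the separated molecules. With it comes a -58.3 kcal/mol reaction energy at M06-2X/6-311+G(d,p)//B3LYP-D3(BJ)/def2-SVP in the gas phase, in electronic energy, between the separate, relaxed molecules of the two sides. In electronic energy in the gas phase, the change from B3LYP-D3(BJ)/def2-SVP to M06-2X/6-311+G(d,p)//B3LYP-D3(BJ)/def2-SVP raises the barrier, counted from the separated molecules, by 4.8 kcal/mol.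

The remaining one brings a barrier of 10.7 kcal/mol at ωB97X-D/def2-TZVP//B3LYP-D3(BJ)/def2-SVP in the gas phase, in electronic energy, above the separated molecules. Alongside stands a -56.5 kcal/mol reaction energy at ωB97X-D/def2-TZVP//B3LYP-D3(BJ)/def2-SVP in the gas phase, in electronic energy, between the separate, relaxed molecules of the two sides. In electronic energy in the gas phase, the change from B3LYP-D3(BJ)/def2-SVP to ωB97X-D/def2-TZVP//B3LYP-D3(BJ)/def2-SVP raises the barrier, counted from the separated molecules, by 7.4 kcal/mol.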